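`CC(=O)[C:8]1=[CH:1][CH:2]=[CH:5][C:4](C)(C)[S:3]1`

Two methyl groups sit on C4, the saturated ring carbon bonded to S3, and an acetyl group sits on C8, the other ring neighbour of S3. The step as drawn runs `CC(=O)[C:8]1=[CH:1][CH:2]=[CH:5][C:4](C)(C)[S:3]1>>CC(=O)[C:8](/[CH:1]=[CH:2]\[CH:5]=[C:4](C)C)=[S:3]`. In this drawing S3-C4 breaks, S3-C8 rises to a double bond, C1-C8 drops to a single bond, C1-C2 rises to a double bond, C2-C5 drops to a single bond and C4-C5 rises to a double bond.

The step drawn here, read from left to right, is a six-electron ring opening of a 2H-thiopyran, in which the bond from sulfur to the saturated ring carbon breaks, to an open-chain thiocarbonyl compound with a cis middle double bond.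

How hard should this opening be, judged from the structures alone? The forecaster reasoned that the opening would trade a strong carbon-sulfur sigma bond for a comparatively weak carbon-sulfur pi bond, and that this alone would make it uphill. The forecaster expected conjugation along the open chain to pull the other way. It argued that the acetyl group would stabilize the thiocarbonyl group and lower the barrier. It reasoned that the two methyl groups should favour opening and help the bond stretch. It judged that the cis geometry of the product would limit the payoff from conjugation. The forecaster concluded that the opening would be uphill on balance, with a barrier lowered by the acetyl and methyl groups.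

How high is the climb? Unless something else is named, barriers are counted from the reactant at its lowest located minimum and given in electronic energy, in the gas phase, at ωB97M-V/def2-TZVP//B3LYP-D3(BJ)/def2-SVP. The calculation finds a 31.4 kcal/mol barrier at ωB97M-V/def2-TZVP//B3LYP-D3(BJ)/def2-SVP in the gas phase, in electronic energy, above the reactant at its lowest located minimum.

The blind forecast of 26.0 kcal/mol for the barrier in electronic energy above the reactant at its lowest located minimum at ωB97M-V/def2-TZVP//B3LYP-D3(BJ)/def2-SVP in the gas phase proved 5.4 kcal/mol too low.

What becomes of that figure as the kind of energy changes? Each entry below belongs to the same saddle point. Next on the ladder stands a 30.0 kcal/mol barrier at ωB97M-V/def2-TZVP//B3LYP-D3(BJ)/def2-SVP in the gas phase, in electronic energy with zero-point energy, above the reactant at its lowest located minimum. Then comes a 30.1 kcal/mol barrier at ωB97M-V/def2-TZVP//B3LYP-D3(BJ)/def2-SVP in the gas phase, in enthalpy, above the reactant at its lowest located minimum. The following rung holds a 29.6 kcal/mol barrier at ωB97M-V/def2-TZVP//B3LYP-D3(BJ)/def2-SVP in the gas phase, in free energy (harmonic, 1 atm), above the reactant at its lowest located minimum.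

What about the soft vibrations? The treatment of low modes after Grimme places each vibration's entropy between that of a harmonic oscillator and that of a free rotor, closer to the rotor the softer the vibration, while zero-point energy and enthalpy stay harmonic. With that treatment the step has a 29.7 kcal/mol barrier at ωB97M-V/def2-TZVP//B3LYP-D3(BJ)/def2-SVP in the gas phase, in free energy (low modes after Grimme, 1 atm), above the reactant at its lowest located minimum.

Does the standard state matter here? The other standard state brings a 29.6 kcal/mol barrier at ωB97M-V/def2-TZVP//B3LYP-D3(BJ)/def2-SVP in the gas phase, in free energy (harmonic, 1 M), above the reactant at its lowest located minimum. With the soft vibrations treated as above, it brings a 29.7 kcal/mol barrier at ωB97M-V/def2-TZVP//B3LYP-D3(BJ)/def2-SVP in the gas phase, in free energy (low modes after Grimme, 1 M), above the reactant at its lowest located minimum.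

Where does the step lead once the saddle point is passed? The opening shows a reaction energy of 25.4 kcal/mol at ωB97M-V/def2-TZVP//B3LYP-D3(BJ)/def2-SVP in the gas phase, in electronic energy, between the minima at the two ends of the path. It also shows a reaction energy of 18.9 kcal/mol at B3LYP-D3(BJ)/def2-SVP in the gas phase, in electronic energy, between the minima at the two ends of the path. The ring and the chain have a reaction energy of 21.3 kcal/mol at ωB97M-V/def2-TZVP//B3LYP-D3(BJ)/def2-SVP in the gas phase, in electronic energy, between the reactant and the product, each at its lowest located minimum.

The blind forecast of 4.0 kcal/mol for the reaction energy in electronic energy between the reactant and the product, each at its lowest located minimum at ωB97M-V/def2-TZVP//B3LYP-D3(BJ)/def2-SVP in the gas phase proved 17.3 kcal/mol too low.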